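Look first at what sits on the reacting atoms, because you can read a lot before any energy appears. Here is the step as drawn: `Cl[C:6]#[N+:1][N-:7]c1ccccc1.C[C:5]#[CH:8]>>C[c:5]1[n:7](-c2ccccc2)[n:1][c:6](Cl)[cH:8]1`. In the first molecule a chlorine sits on C6 and a phenyl ring sits on N7, with N1 between those two atoms. In the second molecule C5 carries a methyl group and C8 carries a hydrogen.

As drawn, from left to right, this step is a 1,3-dipolar cycloaddition of a nitrile imine to an alkyne.

Which bonds have to form? Two of them, C6-C8 and N7-C5. The product ring then has five atoms: C5, N7, N1, C6 and C8.

What would you say about the barrier before any calculation? The forecaster judged the dipole reactive and the alkyne unactivated. It expected the phenyl group on N7 to stabilise the dipole and raise the barrier. The forecaster reasoned that the chlorine on C6 would make that carbon electrophilic and lower the barrier. And the reaction energy? The forecaster expected a strongly negative value, since two pi bonds would be traded for two sigma bonds and the product would gain an aromatic ring.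

Now let us fix our terms. The setting, unless another is named: electronic energy, ωB97M-V/def2-TZVP//B3LYP-D3(BJ)/def2-SVP, the gas phase, with a barrier measured from the separated molecules.

How high is the saddle point? The calculation finds a barrier of 5.3 kcal/mol above the separated molecules, in electronic energy at ωB97M-V/def2-TZVP//B3LYP-D3(BJ)/def2-SVP in the gas phase. The blind forecast of 12.0 kcal/mol for the barrier in electronic energy above the separated molecules at ωB97M-V/def2-TZVP//B3LYP-D3(BJ)/def2-SVP in the gas phase lies 6.7 kcal/mol over the calculated value.

Is that the whole story of the barrier? Let us walk through the kinds of energy, one at a time. You will remember that zero-point energy is the vibrational energy a molecule keeps even at the bottom of its well. With that term included you have a barrier of 6.0 kcal/mol above the separated molecules, in electronic energy with zero-point energy at ωB97M-V/def2-TZVP//B3LYP-D3(BJ)/def2-SVP in the gas phase. Enthalpy comes next, with a barrier of 5.7 kcal/mol above the separated molecules, in enthalpy at ωB97M-V/def2-TZVP//B3LYP-D3(BJ)/def2-SVP in the gas phase. Free energy brings a barrier of 16.8 kcal/mol above the separated molecules, in free energy (harmonic, 1 atm) at ωB97M-V/def2-TZVP//B3LYP-D3(BJ)/def2-SVP in the gas phase. Treat the low modes after Grimme and you arrive at a barrier of 17.5 kcal/mol above the separated molecules, in free energy (low modes after Grimme, 1 atm) at ωB97M-V/def2-TZVP//B3LYP-D3(BJ)/def2-SVP in the gas phase. What about the standard state? Change it and you have a barrier of 14.9 kcal/mol above the separated molecules, in free energy (harmonic, 1 M) at ωB97M-V/def2-TZVP//B3LYP-D3(BJ)/def2-SVP in the gas phase. With the Grimme treatment, the same change gives a barrier of 15.6 kcal/mol above the separated molecules, in free energy (low modes after Grimme, 1 M) at ωB97M-V/def2-TZVP//B3LYP-D3(BJ)/def2-SVP in the gas phase.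

From where do you count, though? The second starting point brings a barrier of 9.7 kcal/mol above the complex of the two partners, in electronic energy at ωB97M-V/def2-TZVP//B3LYP-D3(BJ)/def2-SVP in the gas phase. The same zero in free energy gives a barrier of 12.3 kcal/mol above the complex of the two partners, in free energy (harmonic, 1 atm) at ωB97M-V/def2-TZVP//B3LYP-D3(BJ)/def2-SVP in the gas phase. With the low modes after Grimme, you have a barrier of 11.1 kcal/mol above the complex of the two partners, in free energy (low modes after Grimme, 1 atm) at ωB97M-V/def2-TZVP//B3LYP-D3(BJ)/def2-SVP in the gas phase.

How far apart do the two zeros lie? Counted from the complex of the two partners the barrier in electronic energy at B3LYP-D3(BJ)/def2-SVP in the gas phase is 5.3 kcal/mol higher than counted from the separated molecules. One caution: in a basis of this size each partner borrows the other's basis functions once the two are close, which lowers the complex and the transition state by a few kcal/mol against the separated molecules (basis-set superposition).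

Where does the step lead? The path ends with a reaction energy of -111.2 kcal/mol between the minima at the two ends of the path, in electronic energy at ωB97M-V/def2-TZVP//B3LYP-D3(BJ)/def2-SVP in the gas phase. Next comes a reaction energy of -106.1 kcal/mol between the minima at the two ends of the path, in electronic energy at B3LYP-D3(BJ)/def2-SVP in the gas phase. The step also has a reaction energy of -115.6 kcal/mol between the separate, relaxed molecules of the two sides, in electronic energy at ωB97M-V/def2-TZVP//B3LYP-D3(BJ)/def2-SVP in the gas phase. The blind forecast of -70.0 kcal/mol for the reaction energy in electronic energy between the separate, relaxed molecules of the two sides at ωB97M-V/def2-TZVP//B3LYP-D3(BJ)/def2-SVP in the gas phase lies 45.6 kcal/mol over the calculated value.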